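Let us put two members on the board side by side: the acetoxy member, `CC(=O)O/[CH:2]=[CH:8]/[CH:1]=[CH:4]/C.N#C[C:3]#[CH:9]>>CC(=O)O[C@H:2]1[CH:8]=[CH:1][C@@H:4](C)[CH:9]=[C:3]1C#N`, and the cyano member, `C/[CH:4]=[CH:1]/[CH:8]=[CH:2]/C#N.N#C[C:3]#[CH:9]>>C[C@@H:4]1[CH:1]=[CH:8][C@H:2](C#N)[C:3](C#N)=[CH:9]1`. In each, a diene with a methyl group at one terminus and a substituent at the other meets the alkyne `[CH:9]#[C:3]C#N`. Let us trace the labelled atoms. C4 becomes bonded to C9 and C2 becomes bonded to C3, so two bonds form, C4-C9 and C2-C3, and the reacting atoms form a ring of six atoms at the transition state. Inside that ring C1-C8 rises to a double bond, while C4-C1 and C8-C2 each drop to a single bond. C9-C3, a triple bond in the alkyne, is a double bond in the product.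

The other two members are the methoxy member, `CO/[CH:2]=[CH:8]/[CH:1]=[CH:4]/C.N#C[C:3]#[CH:9]>>CO[C@@H:2]1[CH:8]=[CH:1][C@H:4](C)[CH:9]=[C:3]1C#N`, and the chloro member, `C/[CH:4]=[CH:1]/[CH:8]=[CH:2]/Cl.N#C[C:3]#[CH:9]>>C[C@@H:4]1[CH:1]=[CH:8][C@H:2](Cl)[C:3](C#N)=[CH:9]1`. The same labels serve in all four. Each carries the methyl group on C4 and the cyano group of the alkyne on C3, and the one thing that varies is the group on C2. That position is itself a reacting atom, and in the product it is the ring carbon next to C3. We can sort the four by the atom that joins the group to C2. In the acetoxy and methoxy members that atom is an oxygen, in the cyano member it is a carbon, and in the chloro member it is a chlorine.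

So what does a change of this one group do to the climb? How high is the barrier for each of the four, and how far apart do they stand?

Before any energy goes on the board, we fix the convention: the level is ωB97M-V/def2-TZVP//B3LYP-D3(BJ)/def2-SVP in the gas phase and the energies are given in electronic energy, unless something else is named; a barrier is counted from the separated molecules. Here is where the calculation places the four: in rising order of the barrier in electronic energy above the separated molecules at ωB97M-V/def2-TZVP//B3LYP-D3(BJ)/def2-SVP in the gas phase: the acetoxy member, 15.5 kcal/mol; the methoxy member, 16.7 kcal/mol; the chloro member, 20.3 kcal/mol; the cyano member, 23.1 kcal/mol. Across the series the calculation spans a range of 7.6 kcal/mol between the lowest and the highest value of the barrier in electronic energy above the separated molecules at ωB97M-V/def2-TZVP//B3LYP-D3(BJ)/def2-SVP in the gas phase in the series.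

Now we look at the transition states themselves, and for that we need one more convention: bond orders are Wiberg bond orders in the IAO basis, at B3LYP-D3(BJ)/def2-SVP. Where on the path do these structures stand? The transition state is early in all four members.

Which of the two new bonds has come further in the acetoxy member? C4-C9 has made 38% of its change in bond order at the transition state of the acetoxy member, and C2-C3 has made 16% of its change in bond order. We ask the same of the cyano member: C4-C9 has made 39% of its change in bond order at the transition state of the cyano member, and C2-C3 has made 19% of its change in bond order. The remaining two go up beside them. At the transition state of the methoxy member, C4-C9 is further along than C2-C3, and on average the two forming bonds stand at 28% of their change in bond order at the transition state of the methoxy member. At the transition state of the chloro member, C4-C9 is further along than C2-C3, and on average the two forming bonds stand at 28% of their change in bond order at the transition state of the chloro member.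

What about the length of the bond that has come further? The optimised structures have a C4-C9 distance of 2.08 Å at the transition state of the acetoxy member and a C4-C9 distance of 2.08 Å at the transition state of the cyano member. For the other pair we write down a C4-C9 distance of 2.05 Å at the transition state of the methoxy member and a C4-C9 distance of 2.08 Å at the transition state of the chloro member.

How evenly do the bonds change? On the board go a synchronicity of 0.58 at the transition state of the acetoxy member and a synchronicity of 0.66 at the transition state of the cyano member. Next to them we put a synchronicity of 0.52 at the transition state of the methoxy member and a synchronicity of 0.62 at the transition state of the chloro member.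

Now we turn to the two sides of the reaction, the separate molecules and the ring. In the calculation, in rising order of the reaction energy in electronic energy between the separate, relaxed molecules of the two sides at ωB97M-V/def2-TZVP//B3LYP-D3(BJ)/def2-SVP in the gas phase: the acetoxy member, -65.2 kcal/mol, and the chloro member, -64.7 kcal/mol, about the same; the methoxy member, -61.5 kcal/mol; the cyano member, -58.5 kcal/mol.

Does the reaction energy go along with the barrier here?

Among the four members, in four of the five pairs that differ in both, the lower barrier in electronic energy above the separated molecules at ωB97M-V/def2-TZVP//B3LYP-D3(BJ)/def2-SVP in the gas phase goes with the lower reaction energy between the separate, relaxed molecules of the two sides, in the other one with the higher; in one further pair the barrier differs though the reaction energy does not.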